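On seeing `CCOC(=O)[C:6]1=[CH:5][CH2:2][S:3](=O)(=O)[C@H:1]1C>>CCOC(=O)/[C:6]([CH:5]=[CH2:2])=[CH:1]/C.O=[S:3]=O`, the forecaster thought that the five-membered sulfone ring would come apart in one motion.

The step drawn here, read from left to right, is a cheletropic loss of sulfur dioxide from a 3-sulfolene to a diene.

What do the labels say about the reactant? Its ring has five atoms: S3, C1, C6, C5 and C2. S3 carries two oxygen atoms, and C1 and C2 are its two neighbours in the ring. C5 and C6 share the double bond of the ring. C6 bears the ethyl ester group, C1 bears a methyl group, and C2 is a methylene end.

What must change on the way to the products? C2-S3 breaks and C1-S3 breaks. C2-C5 rises to a double bond, C6-C1 rises to a double bond, and C5-C6 drops to a single bond. The four carbons C2, C5, C6 and C1 make up the diene `C=C/C(=C\C)C(=O)OCC`, and S3 leaves as `O=S=O` with both of its oxygens.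

Should the two breaking bonds behave alike? The forecaster reasoned that they would differ. C1 carries the methyl group and stands next to the carbon with the ester group. The forecaster reasoned that radical or cationic character would be better stabilized at C1 than at the bare methylene C2. It expected C1-S3 to stretch further than C2-S3 at the transition state. Both bonds were expected to be beyond bonding there, yet short of complete separation.

What height of barrier should come from this? The forecaster judged that the methyl and ester groups should stabilize the loosening bonds. It expected some further help from the more substituted, conjugated diene, and it guessed a barrier somewhat under that of the parent ring.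

Where on the path should the transition state lie? The forecaster pictured both bonds as partly dissociated there, and it concluded that the transition state would sit in the middle of the path.

Now the calculation, beginning with the geometry. The path opens with C2-S3 at 1.84 Å at the reactant end of the path and reaches C2-S3 at 2.43 Å at the transition state. The forecast of 2.30 Å for C2-S3 came out 0.13 Å too short, which counts as a hit.

The other bond to sulfur runs from C1-S3 at 1.86 Å at the reactant end of the path to C1-S3 at 2.28 Å at the transition state. The forecast of 2.45 Å for C1-S3 came out 0.17 Å too long. Set side by side, C1-S3 at the transition state, 2.28 Å, is shorter than C2-S3, 2.43 Å. The forecast that C1-S3 would stretch further than C2-S3 does not hold.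

What does the step cost in energy? Energies are given in electronic energy at ωB97M-V/def2-TZVP//B3LYP-D3(BJ)/def2-SVP in the gas phase, unless something else is named, and a barrier is counted from the reactant at its lowest located minimum. For the step as a whole, the calculation has a 20.9 kcal/mol reaction energy in electronic energy between the separate, relaxed molecules of the two sides at ωB97M-V/def2-TZVP//B3LYP-D3(BJ)/def2-SVP in the gas phase. The climb from the sulfone comes out as a 37.2 kcal/mol barrier in electronic energy above the reactant at its lowest located minimum at ωB97M-V/def2-TZVP//B3LYP-D3(BJ)/def2-SVP in the gas phase. The blind forecast of 33.0 kcal/mol for the barrier in electronic energy above the reactant at its lowest located minimum at ωB97M-V/def2-TZVP//B3LYP-D3(BJ)/def2-SVP in the gas phase came out 4.2 kcal/mol too low.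

How far have the bonds come at the top of that climb? By bond order is meant the Wiberg bond order in the IAO basis, by charge the IAO charge, at B3LYP-D3(BJ)/def2-SVP. The two breaking bonds show a C2-S3 bond order of 0.29 at the transition state and a C1-S3 bond order of 0.36. The carbon frame shows a C2-C5 bond order of 1.44, a C6-C1 bond order of 1.30 and a C5-C6 bond order of 1.42. In the computed path, along the path the bonds change in one stage. C2-S3 stands at 62% of its change in bond order at the transition state, and C1-S3 stands at 53% of its change in bond order. On average the two breaking bonds stand at 57% of their change in bond order.

The blind forecast that the transition state would be central holds: the saddle point is central.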